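The bond to be made in `C[C:6](=[O:5])[CH-:1][N+:2]#[C:7]C1CCC1>>C[c:6]1[o:5][c:7](C2CCC2)[n:2][cH:1]1` is C7-O5, and the drawing has no bond between two labelled atoms that is gone on the product side.

As drawn, from left to right, this step is a ring closure of a C-acyl nitrile ylide to an oxazole.

Reactant and product are isomers, one molecule on each side. In the reactant `C[C:6](=[O:5])[CH-:1][N+:2]#[C:7]C1CCC1`, the atoms O5, C6, C1, N2 and C7 form an open chain, with a formal minus charge on C1 and a formal plus charge on N2. C6 bears a methyl group, C7 a cyclobutyl group, and C1 one hydrogen. O5 and C7 stand at the two ends of the chain, and C7-O5 closes the ring. The product `C[c:6]1[cH:1][n:2][c:7](C2CCC2)[o:5]1` is a five-membered ring of three carbons, one nitrogen and one oxygen, with no formal charge on any atom. In a Kekulé drawing of it, C1-C6 rises to a double bond, C6-O5 drops to a single bond, and C7-N2 is a double bond where the reactant has a triple bond. O5 ends with two bonds to carbon, to C6 and to C7.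

The level is B3LYP-D3(BJ)/def2-SVP in the gas phase, for geometries and harmonic frequencies too; the class is one in which one molecule becomes another; for both reaction energies the reactant side's energy is taken off the product side's: a difference between the reactant and the product, each at its lowest located minimum; each species counts as an ideal gas at 1 atm, 298.15 K; what is called the entropy term is minus the temperature times the change of entropy: plus where entropy is lost, minus where it is gained. The electronic reaction energy of this step, -39.3 kcal/mol, becomes -35.2 kcal/mol in free energy: the correction amounts to +4.1 kcal/mol. The correction splits into +1.4 kcal/mol from zero-point energy and thermal enthalpy and +2.7 kcal/mol from the entropy term. Taking every class together, over 17,607 computed steps in which one molecule becomes another, none larger than 26 non-hydrogen atoms, the correction has a median of +0.1 kcal/mol, and four in five lie between -1.6 kcal/mol and +3.1 kcal/mol; for a step whose class is not counted, that gives the rule by the count of molecules: the electronic reaction energy as it stands, margin 3.0 kcal/mol. In this one class 54 steps are counted: median correction +4.0 kcal/mol, four fifths of them between +2.9 kcal/mol and +4.7 kcal/mol; the step told here stands inside that range. The reaction energy in free energy of a further step of this class is estimated as its electronic reaction energy plus 4.0 kcal/mol, the margin being 1.1 kcal/mol, and at least four in five of the counted corrections lie that near the median; a margin here is on the correction alone, not on the reaction energy's own accuracy. Worked on this step, the rule by the count of molecules keeps -39.3 kcal/mol; the calculation has -35.2 kcal/mol; the two lie 4.1 kcal/mol apart, outside the count's margin of 3.0 kcal/mol. With the class known, -39.3 kcal/mol plus 4.0 kcal/mol comes to -35.3 kcal/mol, which leaves 0.1 kcal/mol to the computed -35.2 kcal/mol, inside the class's margin of 1.1 kcal/mol; here the class's rule comes nearer. B3LYP-D3(BJ)/def2-SVP puts this step's electronic reaction energy too high: on the same geometries ωB97M-V/def2-TZVP gives -47.4 kcal/mol.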